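Before any energy, what does the drawing itself say? The step as drawn is `c1cc([C:9]([CH:5]=[C:4]=[O:3])=[O:8])ccn1.C1C[C:7](=[O:1])C1>>c1cc([C:9]2=[CH:5][C:4](=[O:3])[O:1][C:7]3(CCC3)[O:8]2)ccn1`. In the left molecule, C9 carries a pyridine ring and the carbonyl oxygen O8, and it is joined to C5, which bears one hydrogen and leads on to the ketene carbon C4 with its oxygen O3. The other molecule is a ketone with a four-membered ring. Its carbonyl carbon C7 is double-bonded to O1, and two ring methylene carbons flank it. Two bonds form, O8-C7 and C4-O1. C9-C5 rises to a double bond, while O8-C9, C5-C4 and C7-O1 drop to single bonds. The product holds a new six-membered ring that shares one carbon with the four-membered ring.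

As drawn, from left to right, this step is a [4+2] cycloaddition of an alpha-oxoketene with a carbonyl compound to a 1,3-dioxin-4-one.

What could be argued from these structures alone? The forecaster reasoned that the pyridine ring should make C4 a keener target for O1, which should ease the barrier. It reasoned that the same ring should make O8 a weaker nucleophile toward C7. The forecaster concluded that the two effects would roughly offset. For the overall energy, one would expect a clearly downhill step, with two strong carbon-oxygen single bonds gained at the cost of weaker pi bonds. The forecaster reasoned that C7 would give further help by turning from trigonal to tetrahedral in its small ring.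

How high is the saddle point, then? A convention has to be fixed first: what follows is electronic energy at ωB97M-V/def2-TZVP on geometries from B3LYP-D3(BJ)/def2-SVP in the gas phase wherever nothing else is named, with each barrier counted from the separated molecules. On that count the calculation has a barrier in electronic energy above the separated molecules at ωB97M-V/def2-TZVP//B3LYP-D3(BJ)/def2-SVP in the gas phase that comes to 2.0 kcal/mol. The blind forecast of 12.0 kcal/mol for the barrier in electronic energy above the separated molecules at ωB97M-V/def2-TZVP//B3LYP-D3(BJ)/def2-SVP in the gas phase lies 10.0 kcal/mol over the calculated value.

Can a number for a motionless molecule be trusted alone? With zero-point motion the calculation has a barrier in electronic energy with zero-point energy above the separated molecules at ωB97M-V/def2-TZVP//B3LYP-D3(BJ)/def2-SVP in the gas phase that comes to 4.1 kcal/mol. Enthalpy brings a barrier in enthalpy above the separated molecules at ωB97M-V/def2-TZVP//B3LYP-D3(BJ)/def2-SVP in the gas phase that comes to 3.2 kcal/mol. Free energy brings a barrier in free energy (harmonic, 1 atm) above the separated molecules at ωB97M-V/def2-TZVP//B3LYP-D3(BJ)/def2-SVP in the gas phase that comes to 18.6 kcal/mol.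

The soft vibrations need a second look. The treatment of low modes after Grimme gives each vibration an entropy between that of a harmonic oscillator and that of a free rotor, closer to the rotor the softer the vibration, and it keeps zero-point energy and enthalpy harmonic. That treatment yields a barrier in free energy (low modes after Grimme, 1 atm) above the separated molecules at ωB97M-V/def2-TZVP//B3LYP-D3(BJ)/def2-SVP in the gas phase that comes to 18.2 kcal/mol.

What does the standard state do? The harmonic treatment then shows a barrier in free energy (harmonic, 1 M) above the separated molecules at ωB97M-V/def2-TZVP//B3LYP-D3(BJ)/def2-SVP in the gas phase that comes to 16.7 kcal/mol. The Grimme treatment shows a barrier in free energy (low modes after Grimme, 1 M) above the separated molecules at ωB97M-V/def2-TZVP//B3LYP-D3(BJ)/def2-SVP in the gas phase that comes to 16.3 kcal/mol.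

Must the count start from the separated molecules? The two partners also form a complex, and from it the calculation reports a barrier in electronic energy above the complex of the two partners at ωB97M-V/def2-TZVP//B3LYP-D3(BJ)/def2-SVP in the gas phase that comes to 9.2 kcal/mol. The same zero in free energy yields a barrier in free energy (harmonic, 1 atm) above the complex of the two partners at ωB97M-V/def2-TZVP//B3LYP-D3(BJ)/def2-SVP in the gas phase that comes to 13.6 kcal/mol.

How far apart do the two zeros lie? Counted from the complex of the two partners the barrier in electronic energy at B3LYP-D3(BJ)/def2-SVP in the gas phase is 9.3 kcal/mol higher than counted from the separated molecules. The depth of the complex is no sharp number here: in a double-zeta basis close partners borrow each other's basis functions, and that lowers both the complex and the transition state by a few kcal/mol against the separated molecules.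

Where does the step lead? The path ends with a -22.4 kcal/mol reaction energy in electronic energy between the minima at the two ends of the path at ωB97M-V/def2-TZVP//B3LYP-D3(BJ)/def2-SVP in the gas phase. The geometry level shows a -21.6 kcal/mol reaction energy in electronic energy between the minima at the two ends of the path at B3LYP-D3(BJ)/def2-SVP in the gas phase. The separated molecules show a -29.6 kcal/mol reaction energy in electronic energy between the separate, relaxed molecules of the two sides at ωB97M-V/def2-TZVP//B3LYP-D3(BJ)/def2-SVP in the gas phase. The blind forecast of -26.0 kcal/mol for the reaction energy in electronic energy between the separate, relaxed molecules of the two sides at ωB97M-V/def2-TZVP//B3LYP-D3(BJ)/def2-SVP in the gas phase lies 3.6 kcal/mol over the calculated value.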